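Begin at the reactant end of the path, before any bond has started to change. What lies in front of you? The reaction as drawn is `COC(=O)C[C:6]#[N+:4][S-:5].FC(F)[C:8]#[CH:3]>>COC(=O)C[c:6]1[n:4][s:5][c:8](C(F)F)[cH:3]1`. The step drawn here, read from left to right, is a 1,3-dipolar cycloaddition of a nitrile sulfide to an alkyne.

Take the molecule on the left, the nitrile sulfide. Read along its chain and you meet a methyl ester group, then a methylene group, then C6. C6 is joined to N4 by a triple bond, and N4 is joined to S5. What about the formal charges? N4 carries the plus and S5 the minus, so the two charges sit on neighbouring atoms. The reacting end of this molecule is a straight run of three atoms as drawn: C6, N4 and S5.

Now the molecule on the right, the alkyne. Its triple bond joins C3 and C8. C3 bears a hydrogen, and C8 bears a difluoromethyl group, a carbon with two fluorines and one hydrogen. One end of the alkyne is therefore the terminal end and the other is the substituted end.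

Which end goes where? Read it off the product. C6 takes C3, the terminal carbon, and S5 takes C8, the carbon with the difluoromethyl group. Two bonds form, then: C6-C3 and S5-C8. No bond breaks. C6-N4 is drawn as a triple bond in the nitrile sulfide and stands as a ring bond in the product. C3-C8 is drawn as a triple bond in the alkyne and also stands as a ring bond in the product.

What does the product look like? It holds a five-membered ring of three carbons, one nitrogen and one sulfur, and its formal charges are gone. Walk round the ring: C6, N4, S5, C8, C3, and back to C6. The substituents are still in their places. The methylene group with its methyl ester group remains on C6, the difluoromethyl group remains on C8, and the hydrogen remains on C3.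

So you have two new bonds to follow along one path. How far have C6-C3 and S5-C8 come when the path reaches its saddle point?

A bond's progress is the share made of its change in Wiberg bond order from end to end of the path; the energies, electronic, in the gas phase, at B3LYP-D3(BJ)/def2-SVP, count from the complex of the two partners. The barrier comes to 13.1 kcal/mol, the reaction energy to -76.3 kcal/mol. The saddle point has C6-C3 at 2.31 Å (bond order 0.22) and S5-C8 at 2.80 Å (bond order 0.19). On the mean the two forming bonds have come 17% of their way at the saddle point; the 205 steps of its class computed alike show a median of 18%, eight of ten between 16% and 20%: this step lies at the lower edge of that span. These steps split at their median reaction energy, -75.4 kcal/mol: the more downhill half has its saddle points at a median of 17%, the other half at 19%: in this class the bonds have come less far at the saddle points of the more downhill steps; this step is of the more downhill half. Three classes computed alike, in the order of their median reaction energies, each with that median and with the median of how far the bonds have come at its saddle points: this step's own class, 205 steps: -75.4 kcal/mol, 18%; 68 steps of the kind a [2+2] cycloaddition of two ketenes to a cyclobutane-1,3-dione: -27.8 kcal/mol, 39%; 74 steps of the kind a loss of dinitrogen from a 2,5-disubstituted tetrazole to a nitrile imine: +20.4 kcal/mol, 68%.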